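The ring of atoms in which the bonds change belongs to this step: `CCO/[CH:7]=[CH:5]/[O:8][CH2:1]/[CH:4]=[CH:9]/C>>CCO[C@@H:7]([C@H:9](C)[CH:4]=[CH2:1])[CH:5]=[O:8]`. At the saddle point the reacting atoms form a ring of six atoms, a chair, made up of C7, C5, O8, C1, C4 and C9. The reactant as drawn is an open chain that runs through those same six atoms. An ethoxy group stands on C7. C7 is double-bonded to C5, C5 is joined to O8, and O8 is an ether oxygen that also holds C1, a methylene carbon. C1 is joined to C4, and C4 is double-bonded to C9, which carries a methyl group. The chain thus holds one oxygen and five carbons, with a carbon-carbon double bond at each of its two ends, and its terminal atoms are C7 and C9.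

The product shows what has to happen to this chain. In the product C7 is bonded to C9, so C7-C9 forms. O8 stands on C5 alone, so O8-C1 breaks. That makes one bond made and one bond lost, and the other four changes are changes of bond order. C5-O8 rises to a double bond, which makes C5 the carbon of an aldehyde group. C1-C4 rises to a double bond, which leaves a vinyl group on C9. C7-C5 drops to a single bond, and C4-C9 drops to a single bond. C7 keeps its ethoxy group and C9 keeps its methyl group. Each of these two carbons now bears four different substituents: hydrogen, ethoxy, C5 and C9 on C7; hydrogen, methyl, C4 and C7 on C9. The drawn product specifies the configuration at both. Neither drawn structure contains a ring, and the ring belongs to the saddle point alone.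

What remains is the height of the barrier for this reorganisation of six atoms. Energies are electronic, at B3LYP-D3(BJ)/def2-SVP; the barrier is counted from the minimum at the reactant end of the path; each number in a solvent rests on single points at the gas-phase geometries and is set against the gas phase; 0.5 kcal/mol or less counts as about the same. The calculation finds a barrier of 21.4 kcal/mol in the gas phase. With the conductor-like model, acetonitrile lowers the barrier by 1.2 kcal/mol; toluene lowers it by 0.6 kcal/mol. With SMD, acetonitrile lowers the barrier by 0.7 kcal/mol; toluene lowers it by 0.2 kcal/mol: the second counts as about the same as in the gas phase. Which of the two continuum models is used, the conductor-like one or SMD, moves the barrier by no more than 0.5 kcal/mol for either solvent. Charges are IAO charges. The labelled atoms are C7, C5, O8, C1, C4 and C9, the six atoms of the chain as drawn, and at them C7-C9 forms, O8-C1 breaks, C5-O8 and C1-C4 each rise to a double bond, and C7-C5 and C4-C9 each drop to a single bond. The labelled atoms bear 0.23 e more charge, whatever its sign, at the transition state than at the reactant end of the path. Of every 100 steps computed alike whose labelled atoms bear over 0.10 e more charge, signs aside, at the transition state, acetonitrile in the conductor-like model lowers the barrier in 64, leaves it about the same in 20 and raises it in 16: this step is one of the 64 with the lower barrier; in SMD acetonitrile lowers this step's barrier.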